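How far along its path does the saddle point of this ring opening lie, and does it stand with the others of its kind?

Begin with the groups on the reacting atoms, as the reaction is drawn: `N#Cc1ccc([C:2]2=[CH:4][CH2:5][CH2:9]2)cc1>>N#Cc1ccc([C:2]([CH:4]=[CH2:5])=[CH2:9])cc1`. The reacting atoms are C2, C4, C5 and C9. Of these, C2 alone carries a substituent, a benzene ring with a cyano group para to the point of attachment. C4 bears one hydrogen, and C5 and C9 are methylene carbons with two hydrogens each. As drawn, from left to right, this step is an electrocyclic ring opening of a cyclobutene.

Now take the step slowly, one structure at a time. The reactant is a cyclobutene with an aryl group on one of its alkene carbons. Its ring has four members and one double bond. In the labelled drawing that ring runs from C2 to C4, on to C5, on to C9 and back to C2, and the double bond lies between C2 and C4. C5 and C9 are the two saturated ring carbons, and they are bonded to each other.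

The product is an open diene. Its chain runs C9, C2, C4, C5, with double bonds at both ends of that chain. C5 and C9 are terminal methylene carbons there, with no bond between them. C2 is the branch point, holding the aryl group, C9 and C4.

Comparing the two drawings bond by bond gives a short list. C5-C9 breaks. C5-C4 rises to a double bond. C2-C9 rises to a double bond. C4-C2 drops to a single bond. That is one broken bond and three changes of order, all among the same four carbons.

The rest of the molecule is drawn alike on both sides. No hydrogen moves, and each of the four reacting carbons keeps the hydrogens it had. The aryl group stays on C2, and its ring and cyano group take part in none of the listed bonds. The product is an isomer of the reactant.

How far a bond has come means the share that it has made of its change in Wiberg bond order between the path's two ends; energies are electronic, at B3LYP-D3(BJ)/def2-SVP, in the gas phase, counted from the minimum at the reactant end of the path. 35.4 kcal/mol is the barrier, -4.1 kcal/mol the reaction energy. The saddle point has C5-C9 at 2.15 Å (bond order 0.61). There the breaking bond has come 42% of its way; in its class, 210 steps computed alike, the median is 45% and eight of ten lie between 41% and 49%: this step lies at the lower edge of that span, within a point of its end. Of these steps the half with a reaction energy of -9.5 kcal/mol or under has its saddle points at a median of 46%, the other half at 43%: 3 points apart, the more downhill half the further along, but step by step no tie bears it out (a correlation of +0.08 between reaction energy and progress): in this class the two halves do not part clearly; this step is of the less downhill half. Three classes, computed alike and ordered by their median reaction energies, each with that median and, behind it, the median of how far the bonds have come at its saddle points: a retro-Diels-Alder loss of dinitrogen from the bicyclic adduct of an azine and an alkene, 196 steps: -35.2 kcal/mol, 39%; a cycloreversion of a primary ozonide to a carbonyl oxide and a carbonyl compound, 32 steps: -10.1 kcal/mol, 54%; this step's class, 210 steps: -9.5 kcal/mol, 45%. Eight of ten or more of the steps of this step's class keep within 4 points of its median; allow for as much on a next step of the class.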